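Notes to self, start with the ring of atoms where the bonds change, in `C[O:5][C:6](C)(C)[CH:9]1O[O:8]1>>C[O:5][C@H:9]1O[O:8][C:6]1(C)C`: at the saddle point C6, O5, C9 and O8 form a ring of four atoms. The bonds that change in this step: two carbon-oxygen bonds form and two carbon-oxygen bonds break; the members of its class, steps that start from one molecule, drawn from two public data sets and recomputed here, share this pattern. For the class it counts which bonds change and which of them share an atom, nothing else in the molecule; no member has more than 9 non-hydrogen atoms.

The reactant is a dioxirane: a three-membered ring of C9, O8 and an unlabelled oxygen, the two oxygens bonded to each other. C9 carries one hydrogen and, outside the ring, a direct bond to C6. C6 has no hydrogen: it bears two methyl groups and O5, and O5 carries the third methyl group of the molecule, which makes a methoxy group on C6. On the methoxy side, C6-O5 breaks and C9-O5 forms. On the ring side, C9-O8 breaks and C6-O8 forms. The product is a dioxetane, with its new ring running through C9, the unlabelled oxygen, O8 and C6. C9 now bears the hydrogen, the methoxy group and the unlabelled oxygen, and it is drawn as a stereocentre with one configuration. C6 now bears the two methyl groups and O8.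

Measured from the minimum at the reactant end of the path, the two barriers share one level, B3LYP-D3(BJ)/def2-SVP in the gas phase, which also gave geometries and harmonic frequencies; in this class one molecule passes through the saddle point. The energy that vibrations keep at absolute zero, the zero-point energy, differs between starting point and saddle point: that difference is added to the electronic barrier. This step's barrier is 65.4 kcal/mol in electronic energy and 62.9 kcal/mol with zero-point energy: a correction of -2.5 kcal/mol. The class is counted over 127 steps: their median correction is -3.4 kcal/mol, and four in five of them fall between -4.2 kcal/mol and -2.8 kcal/mol; the step told here lies over that range. For a further step of the class: its electronic barrier less 3.4 kcal/mol, margin 0.8 kcal/mol: enough in at least four of five counted steps. Checked on this step itself: 62.0 kcal/mol from the rule, 62.9 kcal/mol from the calculation, a distance of 0.9 kcal/mol, outside the margin.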